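Which bonds have to be made and which broken between the labelled atoms of `CC/[N:5]=[C:9](\C(C)C)[N:2](C)[C:1](C)=O>>CC[N:5](/[C:9](C(C)C)=[N:2]/C)[C:1](C)=O`?

As drawn, from left to right, this step is a 1,3-shift of an acyl group between the two nitrogens of an amidine.

C1-N5 forms and C1-N2 breaks. C1 is the carbonyl carbon of an acetyl group: it bears a methyl group and a doubly bonded oxygen, and it passes from N2 to N5.

What changes in the bonds at C9? N2-C9 rises to a double bond, and C9-N5 drops to a single bond. C9 is the amidine carbon, and it bears an isopropyl group.

What does each molecule carry at its nitrogens? In the reactant, N2 has three carbon neighbours: C1, C9 and the carbon of a methyl group. N5 has two: C9 and the carbon of an ethyl group. In the product, N5 has three carbon neighbours: C1, C9 and the ethyl carbon. N2 has two: C9 and the methyl carbon.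

Nothing was optimised in a solvent model: the gas-phase geometries are kept, and the energy in such a model is computed on them as they are; the zero of every barrier is the reactant at its lowest located minimum; barriers are told in electronic energy, at B3LYP-D3(BJ)/def2-SVP. From the gas phase to a conductor-like polarizable continuum model of acetonitrile this step's barrier goes from 28.5 kcal/mol to 24.8 kcal/mol: the change of medium shifts the barrier by -3.7 kcal/mol. With 86 steps of this class counted, eight of ten shifts lie from -3.8 kcal/mol to -0.8 kcal/mol, around a median of -2.1 kcal/mol; this step, itself counted, lies within that span. As for a further step of this class, take 2.1 kcal/mol off its barrier in the gas phase to estimate the one in the conductor-like model of acetonitrile; the margin that goes with the estimate is 1.7 kcal/mol (so far does the span reach from its median); the margin tells how well the one medium's barrier can stand in for the other's, nothing on the continuum model's accuracy; with 1.7 kcal/mol of margin on 2.1 kcal/mol, eight cases of ten share the sign of the shift, while its size runs from -3.8 kcal/mol to -0.8 kcal/mol. Carried out on this step, the rule gives 28.5 kcal/mol less 2.1 kcal/mol, that is 26.4 kcal/mol; in the conductor-like model of acetonitrile the calculation finds 24.8 kcal/mol, and that leaves 1.6 kcal/mol, inside the margin; the barrier in the gas phase, left as it is, lies 3.7 kcal/mol from the value computed in the conductor-like model of acetonitrile.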